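`O=[c:6]1[o:4][c:5](-c2ccc(-c3cccc(C(F)(F)F)c3)o2)[n:8][s:1]1`

Let us begin with what you can read off the drawing. The reactant holds a five-membered ring of sulfur, nitrogen, oxygen and two carbons. Going round it, S1 is joined to C6, C6 to O4, O4 to C5, C5 to N8, and N8 back to S1. What sits on C6? A doubly bonded oxygen, outside the ring. What sits on C5? A furan ring, and that furan ring in turn carries a phenyl ring with a trifluoromethyl group. And on S1 and N8? Neither carries a substituent; both are simply ring atoms.

Here is the step as drawn: `O=[c:6]1[o:4][c:5](-c2ccc(-c3cccc(C(F)(F)F)c3)o2)[n:8][s:1]1>>O=[C:6]=[O:4].FC(F)(F)c1cccc(-c2ccc([C:5]#[N+:8][S-:1])o2)c1`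

The step drawn here, read from left to right, is a loss of carbon dioxide from a 1,3,4-oxathiazol-2-one to a nitrile sulfide.

You can see that two bonds break, C5-O4 and S1-C6. These are the two ring bonds on either side of the unit made of C6 and O4. That unit leaves with the outer oxygen on C6 as carbon dioxide, so C6-O4 rises to a double bond. In the other fragment, C5, N8 and S1 stay joined in a chain, and C5 keeps the furan ring. C5-N8 is drawn there as a triple bond, with a formal positive charge on N8 and a formal negative charge on S1.

Now you are ready to walk along the path. For what comes, energies are given in electronic energy at B3LYP-D3(BJ)/def2-SVP in the gas phase, unless something else is named, and a barrier is counted from the minimum at the reactant end of the path. Likewise, the bond orders are of Wiberg's kind, in the IAO basis.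

Turn to C5-O4 and S1-C6. 1% into the stretch of the path in which the bonds change, the electronic energy at B3LYP-D3(BJ)/def2-SVP in the gas phase stands at 6.1 kcal/mol above the minimum at the reactant end of the path; C5-O4 is 1.44 Å long (bond order 0.97), S1-C6 is 1.85 Å long (0.97).

Where does the transition state lie? The transition state comes at 50% of the stretch of the path in which the bonds change. Judged by how far the bond changes have come at the transition state, 62% on average (under 40% early, over 60% late), the transition state is late; the per cent of the stretch says where it lies on the way, which is another measure.

How high does the path go? The climb comes out as a barrier in electronic energy above the minimum at the reactant end of the path at B3LYP-D3(BJ)/def2-SVP in the gas phase that comes to 35.4 kcal/mol. Beside it stands a barrier in electronic energy above the minimum at the reactant end of the path at ωB97M-V/def2-TZVP//B3LYP-D3(BJ)/def2-SVP in the gas phase that comes to 43.9 kcal/mol.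

Now stay with C5-O4 and S1-C6 once more. 77% into the stretch of the path in which the bonds change, the electronic energy at B3LYP-D3(BJ)/def2-SVP in the gas phase stands at 28.4 kcal/mol above the minimum at the reactant end of the path; C5-O4 is 2.28 Å long (bond order 0.07), S1-C6 is 2.48 Å long (0.23). At 77% of that stretch the path is not yet at its end: the energy there lies 20.7 kcal/mol above the minimum at the product end of the path. The calculation gives a reaction energy in electronic energy between the minima at the two ends of the path at B3LYP-D3(BJ)/def2-SVP in the gas phase that comes to 7.7 kcal/mol. B3LYP-D3(BJ)/def2-SVP puts this step's reaction energy too low: on the same geometries ωB97M-V/def2-TZVP gives +18.0 kcal/mol.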